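`[CoH:4]<-1(<-[CH:5](=[CH2:3]1)Cn1c2c(CCCC2)cc1-c1ccccc1)(<-[P:1](C)(C)c1ccccc1)(<-[C-]#[O+])<-[C-]#[O+]`

Across this step the tetrahydroindole with its phenyl group stays intact, hanging by its ring nitrogen from the methylene on C5, and every ligand on Co4 apart from the alkene and the hydride stays on the metal unchanged. The step is drawn here: `[CoH:4]<-1(<-[CH:5](=[CH2:3]1)Cn1c2c(CCCC2)cc1-c1ccccc1)(<-[P:1](C)(C)c1ccccc1)(<-[C-]#[O+])<-[C-]#[O+]>>[Co:4]([CH2:3][CH2:5]Cn1c2CCCCc2cc1-c1ccccc1)(<-[C-]#[O+])(<-[P:1](C)(c1ccccc1)C)<-[C-]#[O+]`. The step is an insertion of an alkene into a cobalt-hydrogen bond that gives the linear alkyl. At the start Co4 holds dimethylphenylphosphine and two carbon monoxide ligands. Co4 also holds H4 and, side-on, the alkene of C3 and C5. The atoms to follow are H4, C5 and C3, with Co4 as the hub. C5-H4 forms, and Co4-H4 and Co4-C5 pass into an agostic contact. C3 stays on Co4 and becomes the alkyl carbon. Behind both energies and geometries stands the neural network potential OrbMol v2; OrbMol v2 approximates ωB97M-V/def2-TZVPD, and a small network taught at that level on similar steps corrected both geometries and energies. The drawing leaves several questions open. Does Co4 let go of H4 and C5 entirely at the end? The drawing leaves it out, but at the end H4 and C5 are still held by Co4, an agostic contact. How does the alkene lie against the metal hydride at the outset? The alkene starts turned across the bond from Co4 to H4 and has not fully lined up at the saddle point. Where does the phosphine stand? At the start P1 stands opposite H4 on Co4, and at the end it stands beside H4. Which spin state applies? All three points were calculated as singlets. Were other arrangements or sites tried? Forms with the ligands rearranged were not computed, and no other reactive group of the molecule was tried. The lengths around the moving hydrogen come first. Co4-H4 reads 1.48 Å at the transition state, against 1.46 Å in the first minimum and 1.72 Å in the second minimum. C5-H4 runs from 1.64 Å at the saddle point to 1.17 Å in the second minimum. In the first minimum Co4-C5 is 2.08 Å, at the saddle point 2.09 Å, in the second minimum 2.20 Å. The alkene carbons come next. At the saddle point C5-C3 is 1.41 Å; it is 1.39 Å in the first minimum and 1.50 Å in the second minimum. Co4-C3 is 2.05 Å at the saddle point and 1.96 Å in the second minimum. The angles complete the picture of H4 between Co4 and C5. At the saddle point the angle C3-Co4-H4 comes to 85°, and the angle Co4-H4-C5 measures 84° in the transition structure. The energies end the walk. The measure is gas-phase electronic energy, from the first minimum. The step passes through a saddle point 8.1 kcal/mol above the start. A single starting conformer underlies the barrier. The end lies 1.2 kcal/mol below the start. Electronic energies hold no zero-point energy, and a hydrogen moves in this step. The calculation did not choose which carbon ends on cobalt; the drawing set it.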